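`COC(=O)O[C@@H]1C[C@H:5]2[CH:8]=[CH:7][C@@H:6]1[C:3](=O)[O:1]2`

Notes to self on one saddle point and its several barriers. C6 carries the carbonyl carbon C3, the alkene carbon C7 and the ring carbon that holds the methyl carbonate group. C5 carries the ring oxygen O1, the alkene carbon C8 and a methylene group. Three bridges of two atoms each link C5 and C6: O1 with C3, C8 with C7, and the methylene group with the carbonate-bearing carbon.

The step as drawn: `COC(=O)O[C@@H]1C[C@H:5]2[CH:8]=[CH:7][C@@H:6]1[C:3](=O)[O:1]2>>O=[C:3]=[O:1].COC(=O)O[C@@H]1C[CH:5]=[CH:8][CH:7]=[CH:6]1`.

As drawn, from left to right, this step is a retro-Diels-Alder loss of carbon dioxide from the bicyclic adduct of a 2-pyrone and an alkene.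

Two bonds break, C6-C3 and C5-O1. O1-C3 gains double-bond character. C6-C7 and C8-C5 each rise to a double bond, and C7-C8 drops to a single bond. What remains is a six-membered carbon ring with two double bonds, still holding the methyl carbonate group.

How high is the saddle point on this path? Which kind of energy goes with the word barrier, and where does the count start?

The setting, unless another is named: electronic energy, ωB97M-V/def2-TZVP//B3LYP-D3(BJ)/def2-SVP, the gas phase; a barrier is measured from the reactant at its lowest located minimum. For this loss of carbon dioxide the calculation finds a barrier in electronic energy above the reactant at its lowest located minimum at ωB97M-V/def2-TZVP//B3LYP-D3(BJ)/def2-SVP in the gas phase that comes to 38.6 kcal/mol.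

Zero-point energy is the next term to bring in, and with it comes a barrier in electronic energy with zero-point energy above the reactant at its lowest located minimum at ωB97M-V/def2-TZVP//B3LYP-D3(BJ)/def2-SVP in the gas phase that comes to 36.0 kcal/mol. Enthalpy is the next kind, with a barrier in enthalpy above the reactant at its lowest located minimum at ωB97M-V/def2-TZVP//B3LYP-D3(BJ)/def2-SVP in the gas phase that comes to 36.4 kcal/mol.

The free energy of activation is the free-energy difference between the saddle point and the reactant, the quantity that transition state theory puts into a rate constant.

The harmonic treatment brings a barrier in free energy (harmonic, 1 atm) above the reactant at its lowest located minimum at ωB97M-V/def2-TZVP//B3LYP-D3(BJ)/def2-SVP in the gas phase that comes to 35.6 kcal/mol. Handling the low modes after Grimme brings a barrier in free energy (low modes after Grimme, 1 atm) above the reactant at its lowest located minimum at ωB97M-V/def2-TZVP//B3LYP-D3(BJ)/def2-SVP in the gas phase that comes to 35.7 kcal/mol. Next comes the standard state, and the harmonic treatment carries a barrier in free energy (harmonic, 1 M) above the reactant at its lowest located minimum at ωB97M-V/def2-TZVP//B3LYP-D3(BJ)/def2-SVP in the gas phase that comes to 35.6 kcal/mol. The Grimme treatment carries a barrier in free energy (low modes after Grimme, 1 M) above the reactant at its lowest located minimum at ωB97M-V/def2-TZVP//B3LYP-D3(BJ)/def2-SVP in the gas phase that comes to 35.7 kcal/mol. For the thermal correction on its own, going from electronic energy to free energy (harmonic, 1 atm) at B3LYP-D3(BJ)/def2-SVP in the gas phase lowers the barrier, counted from the reactant at its lowest located minimum, by 3.0 kcal/mol.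

Now the zero. This is one molecule coming apart, with no complex of two partners to count from. The reactant end of the path is a starting point of its own, and the count from there brings a barrier in electronic energy above the minimum at the reactant end of the path at ωB97M-V/def2-TZVP//B3LYP-D3(BJ)/def2-SVP in the gas phase that comes to 38.6 kcal/mol.

Where does the step lead? The step has a -5.6 kcal/mol reaction energy in electronic energy between the minima at the two ends of the path at ωB97M-V/def2-TZVP//B3LYP-D3(BJ)/def2-SVP in the gas phase. It also has a -9.2 kcal/mol reaction energy in electronic energy between the minima at the two ends of the path at B3LYP-D3(BJ)/def2-SVP in the gas phase.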